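Student: I have this step in front of me, `O=C[C:3]#[N+:8][S-:1].CC(=O)c1ccc([C:7]#[CH:2])cc1>>CC(=O)c1ccc(-[c:7]2[c:3](C=O)[n:8][s:1][cH:2]2)cc1`, and how do I follow it from the structures to the energies?

Tutor: Begin with the bonds. Two bonds form, C3-C7 and S1-C2, and neither exists on the left. No bond breaks outright. C3-N8 and C7-C2 are drawn as triple bonds on the left, and on the right both stand inside a ring.

Now place the atoms. In the left partner, `O=C[C:3]#[N+:8][S-:1]`, the chain runs C3, N8, S1. N8 carries the formal positive charge, S1 carries the formal negative charge, and C3 bears the formyl group. In the other partner, `CC(=O)c1ccc([C:7]#[CH:2])cc1`, C2 carries a hydrogen and C7 carries the benzene ring, whose acetyl group stands para to C7. Walk around the new ring in `CC(=O)c1ccc(-[c:7]2[c:3](C=O)[n:8][s:1][cH:2]2)cc1` and you meet S1, C2, C7, C3, N8, and then S1 again.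

Count the atoms of the ring drawn on the right and you get five, with sulfur and nitrogen as neighbours. The formyl group and the acetyl-bearing benzene ring sit on adjacent ring carbons.

The step drawn here, read from left to right, is a 1,3-dipolar cycloaddition of a nitrile sulfide to an alkyne.

With the atoms in place, we can walk the path from the reactant end. One convention holds for every energy from here on: barriers are counted from the complex of the two partners; unless something else is named they are given in electronic energy, in the gas phase, at B3LYP-D3(BJ)/def2-SVP. Likewise, charges are IAO charges and bond orders are Wiberg bond orders in the IAO basis.

Keep your eye on C3 with C7, and on S1 with C2. In the calculation, 3% into the stretch of the path in which the bonds change, the electronic energy at B3LYP-D3(BJ)/def2-SVP in the gas phase stands at 11.6 kcal/mol above the complex of the two partners; C3-C7 is 2.65 Å long (bond order 0.06), S1-C2 is 2.87 Å long (0.08).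

Where does the transition state lie? The transition state lies at 24% of the stretch of the path in which the bonds change.

How does it stand when we go by the bond changes? Judged by how far the bond changes have come, the transition state is early.

How high is it? The calculation finds a 15.8 kcal/mol barrier in electronic energy above the complex of the two partners at B3LYP-D3(BJ)/def2-SVP in the gas phase. Beside it stands a 17.2 kcal/mol barrier in electronic energy above the complex of the two partners at ωB97M-V/def2-TZVP//B3LYP-D3(BJ)/def2-SVP in the gas phase.

Which of the two new bonds, C3-C7 or S1-C2, has come further at that transition state? S1-C2 and C3-C7 are about equally far along at the transition state.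

And how many stages does the path have? Along the path the bonds change in one stage.

Now return to C3-C7 and S1-C2 on the far side of the transition state. There, 74% into the stretch of the path in which the bonds change, the electronic energy at B3LYP-D3(BJ)/def2-SVP in the gas phase stands at 31.7 kcal/mol below the complex of the two partners; C3-C7 is 1.58 Å long (bond order 1.01), S1-C2 is 2.23 Å long (0.91).

At 74% of that stretch the path is not yet at its end: the energy there lies 42.1 kcal/mol above the minimum at the product end of the path. For the step as a whole, the calculation gives a reaction energy of -73.8 kcal/mol in electronic energy between the minima at the two ends of the path at B3LYP-D3(BJ)/def2-SVP in the gas phase. B3LYP-D3(BJ)/def2-SVP puts this step's reaction energy too high: on the same geometries ωB97M-V/def2-TZVP gives -84.9 kcal/mol.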